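As drawn, the two reactions share one partner, nitrosomethane `C[N:2]=[O:4]`, and differ in the diene. In `[CH2:1]=[CH:9][C:5](=[CH2:6])C` a methyl group stands on C5; in `[CH2:1]=[CH:9][C:5](=[CH2:6])S(C)(=O)=O` a methylsulfonyl group stands on the same carbon. C5 is an inner carbon of the diene: it is bonded to the terminal methylene C6 and to C9, and C9 carries the other terminal methylene, C1. The varied group sits on an atom that takes part in neither new bond, next to C6, which takes part in one. Two bonds form, C1-N2 and C6-O4, and a ring of six atoms closes. N2-O4 drops to a single bond, C9-C5 rises to a double bond, and C1-C9 and C5-C6 drop to single bonds.

From these structures the forecaster reasoned that electrons would flow from the diene into the nitroso group. The barrier should then depend on the electron density at the termini of the diene. The methyl group was thought to be a weak donor that would feed C1, though that is probably the wrong terminus, since a methyl group on C5 mainly feeds C6. A methylsulfonyl group should instead pull density out of the diene, and the forecaster argued that C1 and C6 would be poorer nucleophiles. The forecaster expected the methyl member to have the lower barrier, and it guessed a definite gap in its favour.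

Barriers are counted from the separated molecules; unless something else is named they are given in electronic energy, in the gas phase, at ωB97M-V/def2-TZVP//B3LYP-D3(BJ)/def2-SVP. On the ordering of the two members, the blind forecast that the methyl member would have the lower barrier does not hold: the barrier in electronic energy above the separated molecules at ωB97M-V/def2-TZVP//B3LYP-D3(BJ)/def2-SVP in the gas phase for the methyl member, 14.8 kcal/mol, is higher than that for the methylsulfonyl member, 10.0 kcal/mol. In the calculation, the barrier in electronic energy above the separated molecules at ωB97M-V/def2-TZVP//B3LYP-D3(BJ)/def2-SVP in the gas phase of the methylsulfonyl member lies 4.8 kcal/mol below that of the methyl member. For the size of that difference, the blind forecast of 3.0 kcal/mol for the gap by which the methyl member would lie below the other, both barriers taken in electronic energy above the separated molecules at ωB97M-V/def2-TZVP//B3LYP-D3(BJ)/def2-SVP in the gas phase, came out 7.8 kcal/mol too large.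

The varied group stands on C5, bonded to C6. The next bond to ask about is C6-O4, and C1-N2 stands at the other end of the diene. By bond order is meant the Wiberg bond order in the IAO basis, by charge the IAO charge, at B3LYP-D3(BJ)/def2-SVP. C1-N2 is further along than C6-O4 at the transition state of the methyl member, and C1-N2 is further along than C6-O4 at the transition state of the methylsulfonyl member. The transition state is early in both members. Set side by side, the two members are about the same in the share of its change in bond order that C1-N2 has made, the share of its change in bond order that C6-O4 has made, the charge on C1, the charge on N2 and the charge on O4, all at the transition state. At C6 itself the calculation has -0.28 e on C6 at the transition state of the methyl member, beside -0.26 e on C6 at the transition state of the methylsulfonyl member.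

The step ends in `CC1=CCN(C)OC1` for the methyl member and in `CN1CC=C(S(C)(=O)=O)CO1` for the methylsulfonyl member. For these two endpoints, the reaction energy in electronic energy between the separate, relaxed molecules of the two sides at ωB97M-V/def2-TZVP//B3LYP-D3(BJ)/def2-SVP in the gas phase for the methyl member, -35.8 kcal/mol, and that for the methylsulfonyl member, -34.9 kcal/mol, are about the same. The same optimised structures allow a second barrier comparison, in which the barrier in electronic energy above the separated molecules at B3LYP-D3(BJ)/def2-SVP in the gas phase for the methylsulfonyl member, 0.5 kcal/mol, is lower than that for the methyl member, 5.4 kcal/mol.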